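`C/[CH:1]=[C:9](\C)[CH:7]=[O:3]`

One bond has to be made: C1-O3 forms, and nothing in the drawn structures breaks outright. Around it the bonding is redrawn. C9-C1 drops to a single bond, C9-C7 rises to a double bond, and C7-O3 drops to a single bond. That is what turns the open-chain aldehyde `C/[CH:1]=[C:9](\C)[CH:7]=[O:3]` into `C[C@@H:1]1[O:3][CH:7]=[C:9]1C`, a molecule whose drawn ring holds one oxygen and three carbons.

What has to be known about the passage between them? At the saddle point the reacting atoms C1, C9, C7 and O3 form a ring of four atoms. The saddle point and the minima on both sides of it were optimised at B3LYP-D3(BJ)/def2-SVP; every other level named below is a single point on those geometries.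

How high is the climb, and counted from where? A convention comes before any figure: energies are given in electronic energy at B3LYP-D3(BJ)/def2-SVP in the gas phase, unless something else is named, and a barrier is counted from the minimum at the reactant end of the path. For the closure of the ring the calculation gives a 50.9 kcal/mol barrier in electronic energy above the minimum at the reactant end of the path at B3LYP-D3(BJ)/def2-SVP in the gas phase. Where does the path end relative to its start? The two minima are separated by a 26.2 kcal/mol reaction energy in electronic energy between the minima at the two ends of the path at B3LYP-D3(BJ)/def2-SVP in the gas phase.

A sceptic now asks how much of that figure belongs to the chosen level. What remains once the dispersion term is left out? The answer is a 50.7 kcal/mol barrier in electronic energy above the minimum at the reactant end of the path at B3LYP/def2-SVP//B3LYP-D3(BJ)/def2-SVP in the gas phase. Put as a difference, at B3LYP-D3(BJ)/def2-SVP, in electronic energy, the D3(BJ) dispersion term moves the barrier, counted from the minimum at the reactant end of the path, by 0.2 kcal/mol, which counts as about the same. The ends of the path then stand apart by a 25.6 kcal/mol reaction energy in electronic energy between the minima at the two ends of the path at B3LYP/def2-SVP//B3LYP-D3(BJ)/def2-SVP in the gas phase.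

And what happens with another functional and another basis set on the same structures? Here the result is a 52.6 kcal/mol barrier in electronic energy above the minimum at the reactant end of the path at M06-2X/def2-TZVP//B3LYP-D3(BJ)/def2-SVP in the gas phase, with a 22.1 kcal/mol reaction energy in electronic energy between the minima at the two ends of the path at M06-2X/def2-TZVP//B3LYP-D3(BJ)/def2-SVP in the gas phase. Against the geometry's own level, in electronic energy in the gas phase, the change from B3LYP-D3(BJ)/def2-SVP to M06-2X/def2-TZVP//B3LYP-D3(BJ)/def2-SVP raises the barrier, counted from the minimum at the reactant end of the path, by 1.7 kcal/mol.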